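The problem as set: `O[NH:4][CH3:5].C[CH:1]=[O:6]>>C[CH:1]([O:6][CH3:5])[NH:4]O` joins the hydroxylamine `[CH3:5][NH:4]O` and the aldehyde `C[CH:1]=[O:6]` into one product, `[CH3:5][O:6][CH:1](C)[NH:4]O`. How high is the barrier, and what are the N4-C1, C5-O6 and C5-N4 distances at the transition state? For the convention of the answer, energies are given in electronic energy at B3LYP-D3/TZVP in the gas phase, unless something else is named, and a barrier is counted from the separate reactants, each as the data set optimised it on its own. The RGD1 data set reports no path followed from this saddle point at a DFT level; it assigned the saddle point to this reaction with a trained classifier; the energies, at B3LYP-D3/TZVP, are the set's own, and the bond orders and charges are ours, at B3LYP-D3(BJ)/def2-SVP on the set's geometries.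

The solution begins with the drawn structures. In the reactants, N4 carries a hydroxyl group, a hydrogen and the methyl carbon C5, and C1 is double-bonded to O6. In the product, N4 is bonded to C1, and the methyl group stands on O6. So N4-C1 forms, C5-O6 forms and C5-N4 breaks, while C1-O6 drops to a single bond. The four reacting atoms, N4, C1, O6 and C5, make a ring of four atoms at the transition state. The methyl carbon has a partner on each side in that ring, the nitrogen it gives up and the oxygen it takes.

How high is the barrier? The forecaster reasoned that the small ring would deny the methyl carbon the linear arrangement between its two partners that such a carbon should want. It thought that a methyl group is a poor group to hand over, since it has no lone pair and no low-lying orbital to help. The forecaster judged that the nucleophilic nitrogen and the electrophilic aldehyde carbon would ease the nitrogen-carbon bond somewhat, but that the methyl transfer should decide the cost. The calculation gives a barrier of 62.5 kcal/mol in electronic energy at B3LYP-D3/TZVP in the gas phase (above the separate reactants, each as the data set optimised it on its own). On the barrier: the blind forecast of 58.0 kcal/mol for the barrier in electronic energy at B3LYP-D3/TZVP in the gas phase (above the separate reactants, each as the data set optimised it on its own) came out 4.5 kcal/mol too low. For the balance of the two sides the calculation gives a reaction energy of -4.8 kcal/mol in electronic energy at B3LYP-D3/TZVP in the gas phase (between the molecules of the two sides, each as the data set optimised it on its own). For the way back it gives a reverse barrier in electronic energy at B3LYP-D3/TZVP in the gas phase (above the product as the data set optimised it on its own) that comes to 67.3 kcal/mol.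

Where does the methyl carbon stand at the saddle point? The forecaster pictured it roughly in the middle between the two heteroatoms, with the bond to nitrogen expected to be stretched beyond a normal single bond. It expected the contact to oxygen to be the shorter of the two, since it thought oxygen the smaller atom and assumed that the oxygen would turn anionic under the nitrogen attack. The calculation gives lengths of 1.50 Å for N4-C1 and 2.17 Å for C5-O6 and 2.11 Å for C5-N4 at the transition state. On the new bond of the methyl carbon: the forecast of 1.98 Å for C5-O6 came out 0.19 Å too short. On the bond that breaks: the forecast of 2.08 Å for C5-N4 came out 0.03 Å too short, which counts as a hit.

How far has each bond changed at the saddle point? For the terms used, bond orders are Wiberg bond orders in the IAO basis and charges are IAO charges, at B3LYP-D3(BJ)/def2-SVP on the data set's geometries. The calculation finds N4-C1 with a bond order of 0.89 at the transition state, beside C5-O6 with a bond order of 0.42 and C5-N4 with a bond order of 0.44. The former carbonyl bond appears as C1-O6 with a bond order of 1.12. On the shares of change: N4-C1 has made 88% of its change in bond order, C5-O6 has made 43% of its change in bond order, and C5-N4 has made 58% of its change in bond order. On the two new bonds: at the transition state, N4-C1 is further along than C5-O6. Set against the breaking bond, N4-C1 is further along than C5-N4 at the transition state. The oxygen that receives the methyl group carries a charge of -0.61 e on O6 at the transition state, and the methyl carbon shows a charge of -0.25 e on C5. By these measures, this is a late transition state.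

Answer: a barrier of 62.5 kcal/mol in electronic energy at B3LYP-D3/TZVP in the gas phase (above the separate reactants, each as the data set optimised it on its own); N4-C1 at 1.50 Å and C5-O6 at 2.17 Å and C5-N4 at 2.11 Å at the transition state.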